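Student: In `CO[C@@H:6](C)[C:9]#[N:8]>>CO[C@@H:6](C)[N+:8]#[C-:9]`, which bonds have to change, and how far does the barrier of such a step depend on the calculation behind it?

Tutor: C6-N8 has to form and C6-C9 has to break. In this step, as in every member of its class, a carbon-nitrogen bond forms and a carbon-carbon bond breaks; the members are steps that start from one molecule, all from two public data sets and recomputed here. The class takes in which changing bonds share an atom and leaves out all else in a structure; in size the members go up to 10 non-hydrogen atoms.

Now to the step itself. The reactant is a small open-chain nitrile. Its C6 is a stereocentre and carries four different substituents: a hydrogen, a methyl group, a methoxy group through its oxygen, and the cyano group through C9. In that cyano group, C9 and N8 are joined by a triple bond, C9 has C6 as its other neighbour, and N8 is the terminal atom. Every atom of the reactant is drawn without a formal charge. The two changing bonds share C6, and N8 and C9 are joined to each other, so the three labelled atoms make up one connected unit. The product is an isocyanide: C6 now bears N8 in place of C9, N8 carries a formal positive charge, and C9, now the terminal atom, carries a formal negative charge and has N8 as its one neighbour.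

Barriers from the minimum at the reactant end of the path, in electronic energy, in the gas phase, on geometries optimised at B3LYP-D3(BJ)/def2-SVP. The barrier of this step: 52.5 kcal/mol at M06-2X/def2-TZVP; 51.2 kcal/mol at ωB97M-V/def2-TZVP; the move, -1.3 kcal/mol. That move has a median of -0.6 kcal/mol in its class (297 steps computed alike) and runs from -1.4 kcal/mol to +2.3 kcal/mol in eight of ten: this step lies inside that span. Here the allowance outweighs the class's median move, -0.6 kcal/mol; for a next step of this class computed alike, add the class's median to its barrier at M06-2X/def2-TZVP and allow 2.9 kcal/mol either way for the barrier at ωB97M-V/def2-TZVP: in the class itself that held for eight of ten or more of the steps. Left as it stands, this step's 52.5 kcal/mol at M06-2X/def2-TZVP lies 1.3 kcal/mol from its barrier at ωB97M-V/def2-TZVP; once the median is added the distance is 0.7 kcal/mol (the sum: 51.9 kcal/mol): within the allowance. This step belongs to the 297 steps counted.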